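`O=[C:9]=[CH:1]Cl.CC[CH:7]=[O:3]`

Let me start with the bonds. C1-C7 forms. C9-O3 forms. That is all that has to be made, and nothing is cut outright. C1-C9 drops to a single bond. C7-O3 drops to a single bond as well.

Now the molecules. One partner is `O=[C:9]=[CH:1]Cl`. C1 carries the chlorine and a hydrogen, and C9 carries the outer oxygen. The other partner is `CC[CH:7]=[O:3]`. C7 bears the ethyl group, and O3 is its carbonyl oxygen. I join C1 to C7 and C9 to O3, so a ring closes. The product is `CC[C@H:7]1[C@@H:1](Cl)[C:9](=O)[O:3]1`. Its ring has four members: C7, C1, C9 and O3. C9 keeps its outer oxygen as a carbonyl group. C7 and C1 are both stereocentres in the drawn product.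

I need an energy next, and I fix the convention before anything else. Here the level is B3LYP-D3(BJ)/def2-SVP in the gas phase and the energies are given in electronic energy, unless something else is named; a barrier is counted from the separated molecules. The saddle point and the minima on both sides were optimised there, and every other level is a single point on those structures.

What do I want to know? How high is the barrier at the geometry's own level? What do the other three levels give for the same step? By how much does each of them differ from the starting value?

Barriers come before anything else. In the calculation, keeping the structures of the saddle point and of the minima on both sides as B3LYP-D3(BJ)/def2-SVP gave them, the barrier in electronic energy above the separated molecules in the gas phase is 13.7 kcal/mol at B3LYP-D3(BJ)/def2-SVP, 19.3 kcal/mol at B3LYP/def2-SVP, 13.2 kcal/mol at PBE0-D3(BJ)/def2-TZVP and 19.6 kcal/mol at ωB97X-D/def2-TZVP.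

Next I take the reaction energies. At the geometry's own level the calculation finds a -37.4 kcal/mol reaction energy in electronic energy between the separate, relaxed molecules of the two sides at B3LYP-D3(BJ)/def2-SVP in the gas phase. I go on in the same order and meet a -32.1 kcal/mol reaction energy in electronic energy between the separate, relaxed molecules of the two sides at B3LYP/def2-SVP//B3LYP-D3(BJ)/def2-SVP in the gas phase. The third entry is a -40.7 kcal/mol reaction energy in electronic energy between the separate, relaxed molecules of the two sides at PBE0-D3(BJ)/def2-TZVP//B3LYP-D3(BJ)/def2-SVP in the gas phase. The fourth is a -36.4 kcal/mol reaction energy in electronic energy between the separate, relaxed molecules of the two sides at ωB97X-D/def2-TZVP//B3LYP-D3(BJ)/def2-SVP in the gas phase.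

Now the shifts of the barrier, same order of levels. In electronic energy in the gas phase, the change from B3LYP-D3(BJ)/def2-SVP to B3LYP/def2-SVP//B3LYP-D3(BJ)/def2-SVP raises the barrier, counted from the separated molecules, by 5.6 kcal/mol. In electronic energy in the gas phase, the change from B3LYP-D3(BJ)/def2-SVP to PBE0-D3(BJ)/def2-TZVP//B3LYP-D3(BJ)/def2-SVP moves the barrier, counted from the separated molecules, by 0.5 kcal/mol, which counts as about the same. In electronic energy in the gas phase, the change from B3LYP-D3(BJ)/def2-SVP to ωB97X-D/def2-TZVP//B3LYP-D3(BJ)/def2-SVP raises the barrier, counted from the separated molecules, by 5.9 kcal/mol.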